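`C[C:2](C)=[S+:7][O-:4].FC(F)[C:8]#[CH:5]`

Note to self, for rereading later. The ring where the bonds change has five atoms at the saddle point, C2, S7, O4, C5 and C8, and the step as drawn is `C[C:2](C)=[S+:7][O-:4].FC(F)[C:8]#[CH:5]>>C[C:2]1(C)[S:7][O:4][CH:5]=[C:8]1C(F)F`.

The step drawn here, read from left to right, is a 1,3-dipolar cycloaddition of a sulfine (a thiocarbonyl oxide) to an alkyne.

Reading the left side: C2 carries two methyl groups and a double bond to S7. S7 bears the formal plus charge, and O4, bonded to S7, bears the formal minus charge. On the alkyne, C5 carries the hydrogen, C8 carries the difluoromethyl group, and C8-C5 is a triple bond. C2-C8 forms and O4-C5 forms, so two new bonds close a drawn product ring of five atoms. C2-S7 drops to a single bond. C8-C5 drops to a double bond.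

How high does the saddle point stand above the two separate molecules? What does each level give on the same structures, and how far from the geometry's own number does each one land?

The saddle point and the minima on both sides were optimised at B3LYP-D3(BJ)/def2-SVP, and every other level is a single point on those structures. For the bookkeeping, unless something else is named, an energy here is an electronic energy at B3LYP-D3(BJ)/def2-SVP in the gas phase, and a barrier is counted from the separated molecules.

The reference for everything below is a 9.8 kcal/mol barrier in electronic energy above the separated molecules at B3LYP-D3(BJ)/def2-SVP in the gas phase. The first single point yields a 17.5 kcal/mol barrier in electronic energy above the separated molecules at B3LYP/6-31G(d)//B3LYP-D3(BJ)/def2-SVP in the gas phase. Next comes a 12.5 kcal/mol barrier in electronic energy above the separated molecules at M06-2X/6-31G(d)//B3LYP-D3(BJ)/def2-SVP in the gas phase. The third brings a 9.5 kcal/mol barrier in electronic energy above the separated molecules at PBE0-D3(BJ)/def2-SVP//B3LYP-D3(BJ)/def2-SVP in the gas phase. The fourth has a 14.6 kcal/mol barrier in electronic energy above the separated molecules at ωB97X-D/def2-SVP//B3LYP-D3(BJ)/def2-SVP in the gas phase. The fifth has an 18.0 kcal/mol barrier in electronic energy above the separated molecules at ωB97X-D/6-311+G(d,p)//B3LYP-D3(BJ)/def2-SVP in the gas phase.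

Now the other end of the step, with the levels in the same sequence. The reference here is a reaction energy in electronic energy between the separate, relaxed molecules of the two sides at B3LYP-D3(BJ)/def2-SVP in the gas phase that comes to -65.0 kcal/mol. The first single point yields a reaction energy in electronic energy between the separate, relaxed molecules of the two sides at B3LYP/6-31G(d)//B3LYP-D3(BJ)/def2-SVP in the gas phase that comes to -56.4 kcal/mol. Next comes a reaction energy in electronic energy between the separate, relaxed molecules of the two sides at M06-2X/6-31G(d)//B3LYP-D3(BJ)/def2-SVP in the gas phase that comes to -69.3 kcal/mol. The third brings a reaction energy in electronic energy between the separate, relaxed molecules of the two sides at PBE0-D3(BJ)/def2-SVP//B3LYP-D3(BJ)/def2-SVP in the gas phase that comes to -71.8 kcal/mol. The fourth has a reaction energy in electronic energy between the separate, relaxed molecules of the two sides at ωB97X-D/def2-SVP//B3LYP-D3(BJ)/def2-SVP in the gas phase that comes to -69.4 kcal/mol. The fifth has a reaction energy in electronic energy between the separate, relaxed molecules of the two sides at ωB97X-D/6-311+G(d,p)//B3LYP-D3(BJ)/def2-SVP in the gas phase that comes to -60.3 kcal/mol.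

Back to the saddle point: how far does each single point stand from the geometry's own level? Taking the first of them, in electronic energy in the gas phase, the change from B3LYP-D3(BJ)/def2-SVP to B3LYP/6-31G(d)//B3LYP-D3(BJ)/def2-SVP raises the barrier, counted from the separated molecules, by 7.7 kcal/mol. For the second, in electronic energy in the gas phase, the change from B3LYP-D3(BJ)/def2-SVP to M06-2X/6-31G(d)//B3LYP-D3(BJ)/def2-SVP raises the barrier, counted from the separated molecules, by 2.7 kcal/mol. For the third, in electronic energy in the gas phase, the change from B3LYP-D3(BJ)/def2-SVP to PBE0-D3(BJ)/def2-SVP//B3LYP-D3(BJ)/def2-SVP moves the barrier, counted from the separated molecules, by 0.3 kcal/mol, which counts as about the same. For the fourth, in electronic energy in the gas phase, the change from B3LYP-D3(BJ)/def2-SVP to ωB97X-D/def2-SVP//B3LYP-D3(BJ)/def2-SVP raises the barrier, counted from the separated molecules, by 4.9 kcal/mol. For the fifth, in electronic energy in the gas phase, the change from B3LYP-D3(BJ)/def2-SVP to ωB97X-D/6-311+G(d,p)//B3LYP-D3(BJ)/def2-SVP raises the barrier, counted from the separated molecules, by 8.3 kcal/mol. Outside that comparison, ωB97M-V/def2-TZVP, which benchmarks usually find more accurate, gives this step a barrier of 20.8 kcal/mol and a reaction energy of -52.5 kcal/mol on the same geometries.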